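Question: which bonds change in the step `C=[CH:1]C.[H]/N=[C:4](/C)[N:5](C)O>>C[NH:5]O.[H]/N=[C:4](/C)[C:1](=C)C`, and what barrier does the calculation give for it?

At C1 of propene, `C=[CH:1]C`, stand a methyl group, the hydrogen H1 and a double bond to the methylene end. In the amidine `[H]/N=[C:4](/C)[N:5](C)O`, C4 carries a methyl group, a double bond to an imine nitrogen with one hydrogen, and a single bond to N5, and N5 carries a methyl group and a hydroxyl group.

The steps of one class all share one pattern of changing bonds between the same elements; in this step a carbon-carbon bond forms, a hydrogen-nitrogen bond forms, a carbon-hydrogen bond breaks and a carbon-nitrogen bond breaks; the members are steps that start from two molecules, taken from a public data set and computed anew. Of a structure only the changing bonds, and which of them have an atom in common, decide on membership; 10 non-hydrogen atoms is the largest member's size.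

Four atoms react: C1 and H1 of propene, C4 and N5 of the amidine. Two bonds break: C1-H1, which ties the inner alkene carbon to its hydrogen, and N5-C4, the single bond that links the amidine carbon to the nitrogen with the hydroxyl group. At the saddle point C1, H1, N5 and C4 form a ring of four atoms. The new C4-C1 bond defines the imine `[H]/N=[C:4](/C)[C:1](=C)C`: C4 now bears the alkene carbon C1 in place of N5, and C1 bears C4 in place of H1. The new N5-H1 bond defines the hydroxylamine `C[NH:5]O`: N5 now bears the former H1 in place of C4, besides its methyl and hydroxyl groups.

One level throughout, B3LYP-D3(BJ)/def2-SVP, geometries and harmonic frequencies included; 298.15 K, ideal gases at 1 atm each; in this class two molecules meet at the saddle point; each barrier is taken from the separated molecules. Zero-point energy, thermal enthalpy and entropy all change on the way up; the first two changes, and minus the temperature times the third, make the electronic barrier a free energy of activation. A correction of +9.2 kcal/mol leads from this step's barrier of 76.4 kcal/mol in electronic energy to 85.6 kcal/mol in free energy. At the saddle point the two partners travel and tumble as one body; the free motion that is lost shows in the entropy term, +12.0 kcal/mol by itself. Among 130 steps of this class the correction runs from +8.3 kcal/mol to +11.2 kcal/mol in four cases of five, with +9.7 kcal/mol as its median; the step told here lies inside that range. For a further step of the class: its electronic barrier plus 9.7 kcal/mol, margin 1.5 kcal/mol: enough in at least four of five counted steps. Here: 76.4 kcal/mol plus 9.7 kcal/mol makes 86.1 kcal/mol, against 85.6 kcal/mol computed: 0.5 kcal/mol apart, inside the margin.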